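`c1ccc(O[C@H:1]([CH2:7][CH:5]=[CH2:3])[CH:2]=[CH2:4])cc1>>c1ccc(O/[CH:1]=[CH:2]/[CH2:4][CH2:3][CH:5]=[CH2:7])cc1`

`CC(C)(C)O[C@@H:1]([CH2:7][CH:5]=[CH2:3])[CH:2]=[CH2:4]>>CC(C)(C)O/[CH:1]=[CH:2]/[CH2:4][CH2:3][CH:5]=[CH2:7]`

The two reactions drawn here belong to one class: read from left to right, each is a Cope rearrangement.

The single change between the two structures is the group on C1: a phenoxy group in the phenoxy member, a tert-butoxy group in the tert-butoxy member. The oxygen of this group is bonded directly to C1; in the phenoxy member it carries a phenyl ring, and in the tert-butoxy member a tertiary carbon with three methyl groups. The carbon skeleton is common to both reactants: each is an ether of a diene in which C1 bears a hydrogen, a vinyl group made up of C2 and C4, and an allyl group running from C7 through C5 to C3. In both reactions, C3-C4 forms between the two chain ends and C7-C1 breaks at the centre of the chain. C2-C4 and C3-C5 each drop to a single bond, while C1-C2 and C5-C7 each rise to a double bond. At the transition state, the reacting atoms form a ring of six atoms in a chair. C1, the atom bearing the varied group, is an end of the breaking bond. Each product is an open-chain ether, its oxygen on C1 of the new double bond C1-C2, drawn trans to C4, with the chain running through C4 and C3 to a terminal double bond between C5 and C7.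

A gap is called only where it is larger than 1.0 kcal/mol; either member's barrier starts from the reactant at its lowest located minimum; one set of geometries, from B3LYP-D3(BJ)/def2-SVP, serves both levels; the kind of energy and the medium stay the same throughout: electronic energy, in the gas phase.

The phenoxy member's barrier stands at 31.8 kcal/mol and the tert-butoxy member's at 31.1 kcal/mol at B3LYP-D3(BJ)/def2-SVP: the two lie 0.7 kcal/mol apart, too close to call.

At ωB97M-V/def2-TZVP the calculation gives 39.0 kcal/mol for the phenoxy member and 37.9 kcal/mol for the tert-butoxy member, a gap of 1.1 kcal/mol with the tert-butoxy member as the lower.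

The barriers move by +7.2 kcal/mol for the phenoxy member and by +6.8 kcal/mol for the tert-butoxy member between B3LYP-D3(BJ)/def2-SVP and ωB97M-V/def2-TZVP; the tert-butoxy member's barrier less the phenoxy member's makes a gap of -0.7 kcal/mol before the change and of -1.1 kcal/mol after, a move of 0.4 kcal/mol.

Across 254 counted pairs of 197 reactions in this class, by size, the median move is 7.7 kcal/mol for a barrier and 0.7 kcal/mol for a gap, and eight gaps of ten move by 1.3 kcal/mol or less; among the 154 pairs with a called gap at B3LYP-D3(BJ)/def2-SVP the order is the same at ωB97M-V/def2-TZVP for 130, the other way round for none and too close to call for 24; the count takes in this pair too.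

As for a further pair of this class, the gap at ωB97M-V/def2-TZVP is estimated as the gap at B3LYP-D3(BJ)/def2-SVP, plus or minus 1.3 kcal/mol in eight cases of ten; against a gap's 0.7 kcal/mol, a barrier's own median move is 7.7 kcal/mol: twice as much or more; what is counted is what the change of level does to a pair's gap, not the error of either level.

This pair's own move of the gap, 0.4 kcal/mol, lies within the 1.3 kcal/mol that covers eight cases of ten; and an order that cannot be called at B3LYP-D3(BJ)/def2-SVP is called at ωB97M-V/def2-TZVP: the lower barrier is the tert-butoxy member's.

How often such an estimate holds was counted on some computed cases of the class; for further cases it may hold less often.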